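Notes to self, straight from the drawing. The diene `O=[N+]([O-])/[CH:4]=[CH:5]/[CH:1]=[CH2:8]` carries a nitro group on its end carbon C4, and its other end, C8, is a bare methylene. The dienophile `CNC(=O)[CH:2]=[CH2:3]` has a methylcarbamoyl group on C2, and its other end, C3, is also a bare methylene. The product is `CNC(=O)[C@@H:2]1[C@H:4]([N+](=O)[O-])[CH:5]=[CH:1][CH2:8][CH2:3]1`. The step drawn here, read from left to right, is a Diels-Alder reaction.

On the left stand two open-chain molecules: a butadiene with one nitro substituent, and an acrylamide whose nitrogen bears a methyl group and a hydrogen. On the right stands one molecule, a cyclohexene with a ring of six carbons. Two new bonds appear on the product side: C8-C3 joins the two methylene ends, and C4-C2 joins the two substituted carbons. No connection between two atoms is gone; what is gone is three double bonds. C8-C1 drops to a single bond, C5-C4 drops to a single bond, and C3-C2 drops to a single bond. C1-C5 rises to a double bond, the one double bond of the ring. C4 and C2 are ring neighbours, each with one hydrogen and each a stereocentre as drawn. C4 is attached to C5, one end of that double bond. C8 and C3 are ring methylenes, each with two hydrogens.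

The geometries come from B3LYP-D3(BJ)/def2-SVP and stay the same at both levels; the energies are electronic, in the gas phase; reaction energies are differences between the separate, relaxed molecules of the two sides. This step's reaction energy is -46.7 kcal/mol at B3LYP-D3(BJ)/def2-SVP and -37.8 kcal/mol at B3LYP-D3(BJ)/def2-TZVP; that is a shift of +8.9 kcal/mol. Among the 4,069 steps counted for this class, the shift has a median of +7.6 kcal/mol, eight of ten from +5.0 kcal/mol to +8.9 kcal/mol; this step, one of those counted, lies at the upper end of that span. For a further step of this class, the estimate of the reaction energy at B3LYP-D3(BJ)/def2-TZVP is the value at B3LYP-D3(BJ)/def2-SVP plus 7.6 kcal/mol, give or take 2.6 kcal/mol, as far as that span reaches from the median; it is the shift's spread that the margin measures: how near either level comes to the true value is another matter. This step by the rule: -46.7 kcal/mol plus 7.6 kcal/mol comes to -39.1 kcal/mol, against -37.8 kcal/mol at B3LYP-D3(BJ)/def2-TZVP, a gap of 1.3 kcal/mol, inside the margin. On the same geometries the more reliable ωB97M-V/def2-TZVP gives this step a reaction energy of -48.2 kcal/mol.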